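`C/[C:4](=[CH:6]/[C:9](C(F)(F)F)=[O:5])[O:3][Si:1](C)(C)C`

The structures as drawn place a trimethylsilyl group on O3, a methyl group on C4 and a trifluoromethyl group on C9 of the reactant: `C/[C:4](=[CH:6]/[C:9](C(F)(F)F)=[O:5])[O:3][Si:1](C)(C)C>>C[C:4](/[CH:6]=[C:9](/C(F)(F)F)[O:5][Si:1](C)(C)C)=[O:3]`. As drawn, from left to right, this step is a 1,5-shift of a silyl group between the two oxygens of a silyl enol ether of a 1,3-dicarbonyl compound. In the reactant `C/[C:4](=[CH:6]/[C:9](=[O:5])C(F)(F)F)[O:3][Si:1](C)(C)C`, the atoms O3, C4, C6, C9 and O5 form an open chain, and Si1 stands at its O3 end. Besides O3, Si1 carries three methyl groups. C4 bears O3 and the methyl group and is doubly bonded to C6. C6 bears one hydrogen and is singly bonded to C9. C9 bears the trifluoromethyl group and is doubly bonded to O5, so O5 is a carbonyl oxygen with no silicon on it. Across the C6-C4 double bond, O3 and C9 stand on the same side as drawn. One bond forms and one breaks: O5-Si1 forms and O3-Si1 breaks, and Si1 keeps its three methyl groups. The other four changes are changes of bond order. C9-C6 rises to a double bond and C4-O3 rises to a double bond, while O5-C9 drops to a single bond and C6-C4 drops to a single bond. The methyl group on C4 and the trifluoromethyl group on C9 take part in none of these changes. In the product `C[C:4](=[O:3])/[CH:6]=[C:9](\[O:5][Si:1](C)(C)C)C(F)(F)F`, O3 is a carbonyl oxygen on C4 and O5 carries the silyl group on C9, with O5 and C4 on the same side of the C9-C6 double bond as drawn. Gas phase, electronic energies, barriers from the reactant at its lowest located minimum; the geometries come from B3LYP-D3(BJ)/def2-SVP. -0.4 kcal/mol: by so much this step's barrier moves from B3LYP/def2-SVP, 11.9 kcal/mol, to B3LYP-D3(BJ)/def2-SVP, 11.5 kcal/mol. Its class, 96 steps computed alike, has a median of -0.3 kcal/mol for that change, with eight of ten from -0.8 kcal/mol to +0.4 kcal/mol: this step lies inside that span. A small median move, -0.3 kcal/mol: what counts on a next step of this class computed alike is the allowance, 0.7 kcal/mol around the barrier at B3LYP/def2-SVP with the median added: it held in eight of ten or more of these steps. On this step itself 11.9 kcal/mol with the median added gives 11.6 kcal/mol, 0.1 kcal/mol from the 11.5 kcal/mol at B3LYP-D3(BJ)/def2-SVP: within that allowance; with nothing added the two barriers lie 0.4 kcal/mol apart; this step is one of the 96 steps counted.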